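Question: what barrier does each of three levels of theory give for the step below on the structures of one optimisation, and how far apart do those numbers lie?

In the drawing, `COC(=O)[C:5](C)=[N+:1]=[N-:4].C1CC1[N:2]=[CH2:8]>>COC(=O)[C@:5]1(C)[N:1]=[N:4][N:2](C2CC2)[CH2:8]1`, C5 carries a methyl group and the ester group and is joined to N1, which is joined in turn to the terminal N4. N1 bears the formal positive charge and N4 the formal negative one. In the partner, C8 is a methylene end doubly bonded to N2, and N2 carries the cyclopropyl group. Two bonds form, C5-C8 and N4-N2. C5-N1 drops to a single bond, and C8-N2 drops to a single bond. The ring of the product holds C5, N1, N4, N2 and C8. As drawn, from left to right, this step is a 1,3-dipolar cycloaddition of a diazo compound to an imine.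

The saddle point and the minima on both sides were optimised at B3LYP-D3(BJ)/def2-SVP, and every other level here is a single point on those geometries. At that saddle point the reacting atoms form a ring of five atoms, and the non-reacting carbonyl group on C5 is s-trans. How high is the barrier at each level? What reaction energy goes with each? How large is each shift against the level of the geometries?

The setting, unless another is named: electronic energy, B3LYP-D3(BJ)/def2-SVP, the gas phase, with a barrier measured from the separated molecules. The calculation gives the step an 18.3 kcal/mol barrier in electronic energy above the separated molecules at B3LYP-D3(BJ)/def2-SVP in the gas phase. Next comes a 26.1 kcal/mol barrier in electronic energy above the separated molecules at B3LYP/def2-SVP//B3LYP-D3(BJ)/def2-SVP in the gas phase. The remaining level yields a 20.5 kcal/mol barrier in electronic energy above the separated molecules at ωB97M-V/def2-TZVP//B3LYP-D3(BJ)/def2-SVP in the gas phase.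

Now the two ends of the step, product against reactants. Here the calculation finds a -20.7 kcal/mol reaction energy in electronic energy between the separate, relaxed molecules of the two sides at B3LYP-D3(BJ)/def2-SVP in the gas phase. Next comes a -13.7 kcal/mol reaction energy in electronic energy between the separate, relaxed molecules of the two sides at B3LYP/def2-SVP//B3LYP-D3(BJ)/def2-SVP in the gas phase. The remaining level yields a -24.8 kcal/mol reaction energy in electronic energy between the separate, relaxed molecules of the two sides at ωB97M-V/def2-TZVP//B3LYP-D3(BJ)/def2-SVP in the gas phase.

That leaves the shifts of the barrier, taken in the same order of levels. For the first of them, going from B3LYP-D3(BJ)/def2-SVP to B3LYP/def2-SVP//B3LYP-D3(BJ)/def2-SVP, in electronic energy in the gas phase, raises the barrier, counted from the separated molecules, by 7.8 kcal/mol. For the second, going from B3LYP-D3(BJ)/def2-SVP to ωB97M-V/def2-TZVP//B3LYP-D3(BJ)/def2-SVP, in electronic energy in the gas phase, raises the barrier, counted from the separated molecules, by 2.2 kcal/mol.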